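How do I follow this step from the structures alone, bond by bond, and find where its barrier lies?

Begin at the reactant end of the path, with `CS[C:9](=[S:5])[O:1][CH2:7][C@H:3](C)C(C)=O`, where every bond stands as drawn. Take the labels in turn. C9 carries a methylsulfanyl group, the doubly bonded sulfur S5 and the oxygen O1. O1 is joined to the methylene carbon C7, and C7 to C3. C3 carries H3, a methyl group and an acetyl group.

Now write the whole change out: `CS[C:9](=[S:5])[O:1][CH2:7][C@H:3](C)C(C)=O>>CS[C:9]([SH:5])=[O:1].CC(=O)[C:3](C)=[CH2:7]`. As drawn, from left to right, this step is a Chugaev elimination.

Go through the right-hand side atom by atom. In `CS[C:9](=[O:1])[SH:5]`, the former H3 is bound to S5, and O1 is bound to C9 alone. In `[CH2:7]=[C:3](C)C(C)=O`, C3 and C7 share a double bond. So the new bond H3-S5 forms, H3-C3 breaks, and C7-O1 breaks. O1-C9 rises to a double bond, C9-S5 drops to a single bond, and C3-C7 rises to a double bond. In the calculation, the reacting atoms H3, S5, C9, O1, C7 and C3 form a ring of six atoms at the transition state.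

For the path itself, the level is B3LYP-D3(BJ)/def2-SVP in the gas phase and the energies are given in electronic energy, unless something else is named; a barrier is counted from the minimum at the reactant end of the path. By bond order is meant the Wiberg bond order in the IAO basis, by charge the IAO charge.

Keep your eye on H3 between C3 and S5, and on C7-O1. 24% into the stretch of the path in which the bonds change, the electronic energy at B3LYP-D3(BJ)/def2-SVP in the gas phase stands at 15.9 kcal/mol above the minimum at the reactant end of the path; H3-S5 is 2.09 Å long (bond order 0.08), H3-C3 is 1.11 Å long (0.81), C7-O1 is 1.48 Å long (0.87).

Where does the transition state lie? The transition state comes at 70% of the stretch of the path in which the bonds change. The path has a single stage.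

How high is that saddle point? The calculation finds a barrier in electronic energy above the minimum at the reactant end of the path at B3LYP-D3(BJ)/def2-SVP in the gas phase that comes to 34.4 kcal/mol. Beside it stands a barrier in electronic energy above the minimum at the reactant end of the path at ωB97M-V/def2-TZVP//B3LYP-D3(BJ)/def2-SVP in the gas phase that comes to 40.8 kcal/mol.

How far have the forming and breaking bonds come there? The three forming and breaking bonds have made 47% of their change in bond order at the transition state, on average: by that measure (under 40% early, over 60% late) it is central; where it lies on the way, in per cent of the stretch, is another measure.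

Do H3-C3 and H3-S5 change together or one after the other? Along the path H3-C3 and H3-S5 change together.

And where along the stretch does each of these two reach its midpoint? H3-C3 reaches half of its change at 71% of the stretch of the path in which the bonds change, and H3-S5 reaches half of its change at 72% of that stretch.

What of C7-O1 against H3-C3 at the saddle point? At the transition state, C7-O1 is further along than H3-C3.

Look again at H3-S5, H3-C3 and C7-O1, now on the product side of the saddle point. 99% into the stretch of the path in which the bonds change, the electronic energy at B3LYP-D3(BJ)/def2-SVP in the gas phase stands at 16.1 kcal/mol above the minimum at the reactant end of the path; H3-S5 is 1.35 Å long (bond order 0.91), H3-C3 is 2.00 Å long (0.05), C7-O1 is 2.32 Å long (0.06).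

At 99% of that stretch the path is not yet at its end: the energy there lies 15.4 kcal/mol above the minimum at the product end of the path. The calculation gives a reaction energy of 0.7 kcal/mol in electronic energy between the minima at the two ends of the path at B3LYP-D3(BJ)/def2-SVP in the gas phase.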